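`C=[CH2:1].C=[C:3](O)[NH2:2]`

C3 carries three things as drawn: a hydroxyl group, an amino group through N2, and a double bond to a methylene end. C1, in the other molecule, carries two hydrogens, one of them H1, and a double bond to a methylene end of its own. The reaction as drawn is `C=[CH2:1].C=[C:3](O)[NH2:2]>>C=[CH:3]O.C=[CH:1][NH2:2]`.

Set the two sides against each other and the amino group and H1 have traded carbons. On the right, C3 holds the hydroxyl group, its methylene end and the former H1, while C1 holds one hydrogen, its methylene end and N2 with its two hydrogens. Neither double bond is touched in the drawing, and the hydroxyl group stays where it stands. C3-H1 forms and N2-C1 forms; C1-H1 breaks and C3-N2 breaks. The reacting atoms C1, H1, C3 and N2 make up a ring of four atoms at the transition state.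

Numbers now enter, and with them their terms: barriers are counted from the complex of the two partners; unless something else is named they are given in electronic energy, in the gas phase, at B3LYP-D3(BJ)/def2-SVP, and by bond order is meant the Wiberg bond order in the IAO basis, by charge the IAO charge.

Where on the path does the transition state lie? The transition state comes at 46% of the stretch of the path in which the bonds change. The atoms to look at there are C1 and C3, with the former H1 and N2 shared between them. 46% into the stretch of the path in which the bonds change, the electronic energy at B3LYP-D3(BJ)/def2-SVP in the gas phase stands at 89.8 kcal/mol above the complex of the two partners; C3-H1 is 1.67 Å long (bond order 0.29), N2-C1 is 1.49 Å long (0.90), C1-H1 is 1.60 Å long (0.35), C3-N2 is 1.52 Å long (0.84).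

How high does the climb go? The calculation gives a barrier in electronic energy above the complex of the two partners at B3LYP-D3(BJ)/def2-SVP in the gas phase that comes to 89.8 kcal/mol. Beside it stands a barrier in electronic energy above the complex of the two partners at ωB97M-V/def2-TZVP//B3LYP-D3(BJ)/def2-SVP in the gas phase that comes to 96.1 kcal/mol.

How far have the four bonds come at that saddle point? The four forming and breaking bonds have made 50% of their change in bond order at the transition state, on average: by that measure (under 40% early, over 60% late) it is central; where it lies on the way, in per cent of the stretch, is another measure.

Which of the two new bonds has come further there? N2-C1 is further along than C3-H1 at the transition state. And which of the two bonds that break? At the transition state, C1-H1 is further along than C3-N2.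

Do the four bonds change together or one after the other? Along the path N2-C1 changes before C1-H1, and along the path C1-H1 changes before C3-N2. Along the path N2-C1 changes before C3-H1, and along the path C3-N2 lags behind C3-H1. N2-C1 reaches half of its change at 18% of the stretch of the path in which the bonds change, and C3-N2 reaches half of its change at 85% of that stretch. The path runs in two stages through a single transition state, with no minimum between them.

What remains of C3-N2 further on? 75% into the stretch of the path in which the bonds change, the electronic energy at B3LYP-D3(BJ)/def2-SVP in the gas phase stands at 67.4 kcal/mol above the complex of the two partners; C3-H1 is 1.13 Å long (bond order 0.85), N2-C1 is 1.44 Å long (1.00), C1-H1 is 2.32 Å long (0.01), C3-N2 is 1.64 Å long (0.69). At 75% of that stretch the path is not yet at its end: the energy there lies 70.0 kcal/mol above the minimum at the product end of the path. The step as drawn has a reaction energy in electronic energy between the minima at the two ends of the path at B3LYP-D3(BJ)/def2-SVP in the gas phase that comes to -2.6 kcal/mol.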